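`O=[S@@:4]1[CH2:1][CH:3]=[CH:5][CH2:6][O:9]1>>O=[S:4]=[O:9].[CH2:1]=[CH:3][CH:5]=[CH2:6]`

`O=[S@@:4]1[CH2:1][C:3](c2ccccc2Cl)=[CH:5][CH2:6][O:9]1>>O=[S:4]=[O:9].Clc1ccccc1[C:3](=[CH2:1])[CH:5]=[CH2:6]`

The pair shown is made of two reactions of a single class: from left to right as drawn, a retro-hetero-Diels-Alder loss of sulfur dioxide from a sultine to a diene each time.

One substituent separates the two structures: the hydrogen on C3 of the hydrogen member is replaced by a 2-chlorophenyl group in the 2-chlorophenyl member. The left-hand side of each reaction holds one molecule, a six-membered ring of S4, C1, C3, C5, C6 and O9, with a second oxygen on S4 outside the ring and a double bond between C3 and C5. The right-hand side holds two molecules: sulfur dioxide, made of S4, O9 and that second oxygen, and an open-chain diene with the carbon sequence C1, C3, C5, C6. In both reactions, C1-S4 and C6-O9 are lost. C1-C3, C5-C6 and O9-S4 each rise to a double bond, and C3-C5 drops to a single bond. The changed group therefore sits on an atom whose bonds change. On the left-hand side, its carbon C3 belongs to the ring double bond and is next to C1, the ring carbon bonded to S4. On the right-hand side, C3 is an inner carbon of the diene, next to the methylene end C1. The chlorine stands further off, on the aromatic ring carbon adjacent to the one bonded to C3.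

Structures are not part of the comparison: reactants and products are those optimised at B3LYP-D3(BJ)/def2-SVP for both levels; for both members the reaction energy is taken between the separate, relaxed molecules of the two sides, right-hand side less left-hand side; the four reaction energies are electronic energies, computed for the gas phase; a difference of 1.0 kcal/mol or less is too close to call; above that, the lower reaction energy is the more negative or less positive one.

At M06-2X/def2-TZVP the reaction energy of the hydrogen member is 11.5 kcal/mol and that of the 2-chlorophenyl member 12.6 kcal/mol: the hydrogen member is lower in reaction energy by 1.1 kcal/mol.

For the reaction energy at ωB97M-V/def2-TZVP the calculation returns 8.8 kcal/mol for the hydrogen member and 10.1 kcal/mol for the 2-chlorophenyl member; the difference comes to 1.3 kcal/mol, and the lower value belongs to the hydrogen member.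

The difference, the 2-chlorophenyl member's reaction energy less the hydrogen member's, is itself a reaction energy: that of a formal exchange, the 2-chlorophenyl member's reaction run forwards and the hydrogen member's run backwards.

The hydrogen member's reaction energy shifts by -2.7 kcal/mol between M06-2X/def2-TZVP and ωB97M-V/def2-TZVP; the 2-chlorophenyl member's shifts by -2.5 kcal/mol; with its sign, the difference is +1.1 kcal/mol before and +1.3 kcal/mol after the change, 0.2 kcal/mol apart.

From 221 reactions of this class 240 pairs were formed and counted: this change of level shifts a reaction energy by 1.9 kcal/mol and the difference within a pair by 0.2 kcal/mol, median sizes; in eight pairs out of ten the difference changes by at most 0.7 kcal/mol; of 108 pairs with a lower member at M06-2X/def2-TZVP, that member is still the lower at ωB97M-V/def2-TZVP in 101, the other one in none, and the call is too close in 7; that count includes this pair.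

If a further pair from the class is to be judged, the difference at M06-2X/def2-TZVP serves as the estimate at ωB97M-V/def2-TZVP, to within 0.7 kcal/mol eight times out of ten; of the 108 ranked pairs the ranking survives in 101; for a single reaction energy the median shift is 1.9 kcal/mol, two times the difference's 0.2 kcal/mol or more; the 0.7 kcal/mol reflects how the differences scatter, not how accurate either level is.

For this pair the rule is off by 0.2 kcal/mol, a miss within the 0.7 kcal/mol that covers eight pairs in ten; and the hydrogen member keeps the lower reaction energy from M06-2X/def2-TZVP to ωB97M-V/def2-TZVP.

How often such an estimate holds was counted on some computed cases of the class; for further cases it may hold less often.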